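Start with what is drawn: `C[S:8]CC1OCCO1.C[CH:4](C)[Br:5]>>C[S@+:8](CC1OCCO1)[CH:4](C)C.[Br-:5]`. S8 carries a methyl group and a methylene group. The methylene group is attached to a five-membered ring with two oxygen atoms, both bonded to the ring carbon that bears it. C4 carries two methyl groups, a hydrogen and Br5. On the right, S8 bears three carbon groups and a positive charge, and Br5 stands alone with a negative charge. S8-C4 forms and C4-Br5 breaks. As drawn, from left to right, this step is a bimolecular alkylation of a sulfide by an alkyl halide to a sulfonium salt.

Before anyone quotes a barrier for this step, what has to be known? How high is it, and which of its possible numbers is meant? How far does the figure move with the kind of energy, with the level of theory and with the medium? A number is worth nothing until its terms are stated. What follows is electronic energy at ωB97M-V/def2-TZVP on geometries from B3LYP-D3(BJ)/ma-def2-SVP (with p functions on hydrogen) in a conductor-like polarizable continuum model of acetonitrile wherever nothing else is named, with each barrier counted from the separated molecules; the geometries were optimised in that medium too. On those terms the calculation gives a 19.7 kcal/mol barrier in electronic energy above the separated molecules at ωB97M-V/def2-TZVP//B3LYP-D3(BJ)/ma-def2-SVP (with p functions on hydrogen) in a conductor-like polarizable continuum model of acetonitrile.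

Is that bare figure the one to quote? Zero-point energy is the vibrational energy that a molecule retains even in its lowest vibrational state. Including it leaves a 19.4 kcal/mol barrier in electronic energy with zero-point energy above the separated molecules at ωB97M-V/def2-TZVP//B3LYP-D3(BJ)/ma-def2-SVP (with p functions on hydrogen) in a conductor-like polarizable continuum model of acetonitrile. Enthalpy is the next kind to ask about, and for it the computed saddle point stands at a 19.9 kcal/mol barrier in enthalpy above the separated molecules at ωB97M-V/def2-TZVP//B3LYP-D3(BJ)/ma-def2-SVP (with p functions on hydrogen) in a conductor-like polarizable continuum model of acetonitrile. What of free energy? The harmonic treatment yields a 30.0 kcal/mol barrier in free energy (harmonic, 1 atm) above the separated molecules at ωB97M-V/def2-TZVP//B3LYP-D3(BJ)/ma-def2-SVP (with p functions on hydrogen) in a conductor-like polarizable continuum model of acetonitrile. And the low modes, which need a treatment of their own? Handling them separately yields a 31.6 kcal/mol barrier in free energy (low modes after Grimme, 1 atm) above the separated molecules at ωB97M-V/def2-TZVP//B3LYP-D3(BJ)/ma-def2-SVP (with p functions on hydrogen) in a conductor-like polarizable continuum model of acetonitrile. The standard state has to be named as well. With the other standard state, the harmonic treatment gives a 28.1 kcal/mol barrier in free energy (harmonic, 1 M) above the separated molecules at ωB97M-V/def2-TZVP//B3LYP-D3(BJ)/ma-def2-SVP (with p functions on hydrogen) in a conductor-like polarizable continuum model of acetonitrile. Its counterpart with the low modes handled separately is a 29.7 kcal/mol barrier in free energy (low modes after Grimme, 1 M) above the separated molecules at ωB97M-V/def2-TZVP//B3LYP-D3(BJ)/ma-def2-SVP (with p functions on hydrogen) in a conductor-like polarizable continuum model of acetonitrile.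

A sceptic then asks about the method itself. What becomes of the bare barrier at other levels, on the same geometries? The barrier in electronic energy above the separated molecules in a conductor-like polarizable continuum model of acetonitrile, always with the saddle point and the minima on both sides as optimised at B3LYP-D3(BJ)/ma-def2-SVP (with p functions on hydrogen), comes to 12.3 kcal/mol at B3LYP-D3(BJ)/ma-def2-SVP (with p functions on hydrogen), 20.2 kcal/mol at M06-2X/def2-TZVP, 17.4 kcal/mol at PBE0-D3(BJ)/def2-TZVP and 19.7 kcal/mol at ωB97M-V/def2-TZVP.

What does the surrounding medium do to that barrier? Three media can be set side by side on the same geometries. Going from the gas phase to a conductor-like polarizable continuum model of dichloromethane at B3LYP-D3(BJ)/ma-def2-SVP (with p functions on hydrogen), both on the geometries optimised in a conductor-like polarizable continuum model of acetonitrile, in electronic energy, lowers the barrier, counted from the separated molecules, by 9.2 kcal/mol. For the second medium, going from the gas phase to a conductor-like polarizable continuum model of acetonitrile at B3LYP-D3(BJ)/ma-def2-SVP (with p functions on hydrogen), both on the geometries optimised in a conductor-like polarizable continuum model of acetonitrile, in electronic energy, lowers the barrier, counted from the separated molecules, by 10.5 kcal/mol. For the third, going from the gas phase to a conductor-like polarizable continuum model of water at B3LYP-D3(BJ)/ma-def2-SVP (with p functions on hydrogen), both on the geometries optimised in a conductor-like polarizable continuum model of acetonitrile, in electronic energy, lowers the barrier, counted from the separated molecules, by 10.7 kcal/mol.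

One question remains: where does the step lead? The step has a reaction energy in electronic energy between the minima at the two ends of the path at B3LYP-D3(BJ)/ma-def2-SVP (with p functions on hydrogen) in a conductor-like polarizable continuum model of acetonitrile that comes to -8.3 kcal/mol. It also has a reaction energy in electronic energy between the minima at the two ends of the path at ωB97M-V/def2-TZVP//B3LYP-D3(BJ)/ma-def2-SVP (with p functions on hydrogen) in a conductor-like polarizable continuum model of acetonitrile that comes to -8.4 kcal/mol.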